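`F[C:4]F.C1CC[C:7](=[CH2:2])C1`

Two fluorine atoms sit on C4 in `F[C:4]F.C1CC[C:7](=[CH2:2])C1>>F[C:4]1(F)[CH2:2][C:7]12CCCC2`; C2 is a terminal methylene end, and C7, its doubly bonded neighbour, carries two ring carbons and no hydrogen.

As drawn, from left to right, this step is an addition of a singlet carbene to an alkene (cyclopropanation).

On the left stand difluorocarbene, a two-coordinate carbon with no hydrogen, and methylenecyclopentane, an exocyclic alkene on a five-membered ring. The right side holds one molecule, a spiro compound in which a three-membered ring and a five-membered ring share one carbon atom. That shared atom is C7. Two bonds form, C4-C2 and C4-C7, and both start at C4. No bond is gone entirely, and C2-C7 drops to a single bond. The new ring consists of C4, C2 and C7. C7 now has four carbon neighbours: C2, C4 and two ring carbons. C2 has two hydrogens and two carbon neighbours.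

Reaction energies are differences between the separate, relaxed molecules of the two sides; the geometries come from B3LYP-D3(BJ)/def2-SVP and stay the same at both levels; all energies are electronic energies in the gas phase. This step's reaction energy reads -56.0 kcal/mol at B3LYP-D3(BJ)/def2-SVP and -47.1 kcal/mol at B3LYP-D3(BJ)/def2-TZVP: a shift of +8.9 kcal/mol. Among the 134 steps counted for this class, the shift has a median of +9.4 kcal/mol, eight of ten from +8.7 kcal/mol to +10.1 kcal/mol; among those counted, this step lies inside that span. For a further step of this class, add 9.4 kcal/mol to the value at B3LYP-D3(BJ)/def2-SVP, and the result estimates its reaction energy at B3LYP-D3(BJ)/def2-TZVP, usually to within 0.7 kcal/mol, that span's farthest reach from its median; the margin tells how well the one level can stand in for the other in this class, not how accurate either is. This step by the rule: -56.0 kcal/mol plus 9.4 kcal/mol comes to -46.6 kcal/mol; the value computed at B3LYP-D3(BJ)/def2-TZVP is -47.1 kcal/mol; the difference, 0.5 kcal/mol, is inside the margin.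

How often such an estimate holds was counted on some computed cases of the class; for further cases it may hold less often.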